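Student: When hydroxide meets this sulfonium ion, what happens along the path, and how high is the hill?

Tutor: Start at the reactant end, where every bond is still as drawn. One partner is `[OH-:1]`, an oxygen atom, O1, that carries a negative formal charge and one hydrogen. The other is `CC[S@+:3](C)[CH3:8]`, in which the sulfur atom S3 carries a positive formal charge and holds three carbon groups: an ethyl group and two methyl groups. One of those methyl carbons is C8. Now look at the products, `[OH:1][CH3:8]` and `CC[S:3]C`. C8 has left the sulfur and sits on the oxygen, and both products are drawn without formal charge. So only two bonds are involved. O1-C8 forms. C8-S3 breaks. Everything else in the two molecules keeps its connections.

That leaves us with questions to carry along the path. Where do O1 and S3 stand relative to C8 near the start of the stretch in which the bonds change? Where on that stretch does the transition state lie? Is there one stage of bond change or are there several? How high is the barrier? And what do the two bonds look like at the product end?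

Two conventions come in here, ahead of any number. For the energies, barriers are counted from the complex of the two partners; the geometries were optimised in that medium too; unless something else is named they are given in electronic energy, in a conductor-like polarizable continuum model of acetonitrile, at B3LYP-D3(BJ)/ma-def2-SVP (with p functions on hydrogen). For the bonds, the bond orders are of Wiberg's kind, in the IAO basis.

Now walk. Look at C8 with the oxygen on one side of the list and the sulfur on the other: at 4% of the stretch of the path in which the bonds change the electronic energy at B3LYP-D3(BJ)/ma-def2-SVP (with p functions on hydrogen) in a conductor-like polarizable continuum model of acetonitrile is 4.4 kcal/mol above the complex of the two partners, with O1-C8 at 2.55 Å (bond order 0.06), C8-S3 at 1.85 Å (0.93).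

The next thing to look for is the top of the hill. In the calculation, the transition state lies at 40% of the stretch of the path in which the bonds change. There judged by how far the bond changes have come, the transition state is early. As for the shape of the change, along the path the bonds change in one stage.

You can also ask of each bond where its own midpoint lies. For the bond to sulfur, C8-S3 is half changed at 47% of the stretch of the path in which the bonds change. For the bond to oxygen, O1-C8 is half changed at 52% of that stretch.

Now the height, which was your question. The path's own summit corresponds to a barrier in electronic energy above the complex of the two partners at B3LYP-D3(BJ)/ma-def2-SVP (with p functions on hydrogen) in a conductor-like polarizable continuum model of acetonitrile that comes to 11.8 kcal/mol. On the same geometries, a second method yields a barrier in electronic energy above the complex of the two partners at ωB97M-V/def2-TZVP//B3LYP-D3(BJ)/ma-def2-SVP (with p functions on hydrogen) in a conductor-like polarizable continuum model of acetonitrile that comes to 12.1 kcal/mol.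

Student: And beyond the summit?

Tutor: Go to the product end and look again at the same two distances around C8, and at the energy that goes with them: at 99% of the stretch of the path in which the bonds change the electronic energy at B3LYP-D3(BJ)/ma-def2-SVP (with p functions on hydrogen) in a conductor-like polarizable continuum model of acetonitrile is 24.7 kcal/mol below the complex of the two partners, with O1-C8 at 1.49 Å (bond order 0.91), C8-S3 at 2.72 Å (0.05).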